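`C[C@@:8]12[CH:2]=[CH:9][C@@H:4]([O:1][C:3]1=O)[CH:10]=[C:5]2C(F)(F)F>>C[c:8]1[cH:2][cH:9][cH:4][cH:10][c:5]1C(F)(F)F.O=[C:3]=[O:1]`

`O=[C:3]1[O:1][C@@H:4]2[CH:9]=[CH:2][C@@:8]1(C(F)(F)F)[C:5](C(F)(F)F)=[CH:10]2>>O=[C:3]=[O:1].FC(F)(F)[c:8]1[cH:2][cH:9][cH:4][cH:10][c:5]1C(F)(F)F`

One class holds both reactions shown: taken from left to right as drawn, either one is a retro-Diels-Alder loss of carbon dioxide from the bicyclic adduct of a 2-pyrone and an alkyne.

The methyl member and the trifluoromethyl member share one skeleton on the left-hand side and one kind of pair on the right-hand side. Each left-hand side is a single bicyclic lactone, a six-membered carbocycle spanned by a two-atom bridge, and each right-hand side consists of carbon dioxide and a disubstituted benzene. On the left-hand side the bridgeheads are C8 and C4: the carbonyl carbon C3 is bonded to C8, and the bridge oxygen O1 is bonded to C4. C2-C9 and C5-C10 are the ring double bonds, and C5 carries a trifluoromethyl group in both members. Two bonds break, C8-C3 and C4-O1, and no new pair of atoms becomes bonded. On the right-hand side C3 and O1 belong to carbon dioxide, where O1-C3 rises to a double bond. C8, C2, C9, C4, C10 and C5 make up the benzene ring: C8-C2, C8-C5, C9-C4 and C4-C10, drawn single on the left-hand side, are now ring bonds of the benzene, as are C2-C9 and C5-C10, drawn double there. The one changed group stands on C8: a methyl group in the methyl member, a trifluoromethyl group in the trifluoromethyl member. On the left-hand side it sits on C8, an atom whose bond to C3 breaks. On the right-hand side it stands on the ring carbon C8, next to C5 and opposite C4.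

Gas phase and electronic energy are common to the four reaction energies; lower means further towards the negative; at 1.0 kcal/mol or less apart, two reaction energies are too close to call; both reaction energies are defined alike: the difference between the separate, relaxed molecules of the two sides, with the left-hand side subtracted; the structures of reactants and products were optimised once, at B3LYP-D3(BJ)/def2-SVP, and both levels use them.

For the reaction energy at B3LYP/def2-SVP the calculation returns -54.8 kcal/mol for the methyl member and -56.8 kcal/mol for the trifluoromethyl member, so that the trifluoromethyl member lies 2.0 kcal/mol lower.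

The reaction energies at B3LYP-D3(BJ)/def2-SVP are -48.6 kcal/mol (the methyl member) and -50.4 kcal/mol (the trifluoromethyl member): the trifluoromethyl member is lower in reaction energy by 1.8 kcal/mol.

The trifluoromethyl member's reaction energy less the methyl member's equals the energy of an exchange on paper, in which the trifluoromethyl member's reaction runs forwards and the methyl member's backwards.

The shifts from B3LYP/def2-SVP to B3LYP-D3(BJ)/def2-SVP are +6.2 kcal/mol (the methyl member) and +6.4 kcal/mol (the trifluoromethyl member); the difference reads -2.0 kcal/mol at B3LYP/def2-SVP and -1.8 kcal/mol at B3LYP-D3(BJ)/def2-SVP and so changes by 0.2 kcal/mol.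

The count for this class covers 326 pairs built from 245 reactions: signs aside, the median is 5.8 kcal/mol for a reaction energy's shift and 0.2 kcal/mol for a difference's change, and 0.4 kcal/mol bounds the change in eight pairs out of ten; a lower member can be named at B3LYP/def2-SVP in 248 pairs: at B3LYP-D3(BJ)/def2-SVP the same member is lower in 236, the other in none, and the call is too close in 12; this pair was itself counted.

In the case of one more pair from this class, take the difference at B3LYP-D3(BJ)/def2-SVP to be its value at B3LYP/def2-SVP: within 0.4 kcal/mol of that value eight times out of ten; the lower member stays the lower in 236 of 248 pairs that can be ranked; the 0.2 kcal/mol of a difference compares with 5.8 kcal/mol for a reaction energy on its own: at least double; what is measured is the change of level, not the error of either level.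

Held against that rule, this pair's difference changes by 0.2 kcal/mol, within the rule's 0.4 kcal/mol; the trifluoromethyl member stays the lower member, at B3LYP/def2-SVP and at B3LYP-D3(BJ)/def2-SVP.

How often such an estimate holds was counted on some computed cases of the class; for further cases it may hold less often.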